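The step is written `c1(c(NC(c2ccc(cc2)C(=O)N(c2[c:5]c(C(=O)OC)ccc2OC)C[CH:1]=[CH2:2])=O)cc(C(=O)OC)cc1)OC>>[CH2:2][C@H:1]1CN(c2c(ccc(C(OC)=O)[c:5]12)OC)C(=O)c1ccc(cc1)C(Nc1cc(C(OC)=O)ccc1OC)=O`. C5 carries the unpaired electron: it is a ring carbon of an arene, bonded on one side to the ring carbon bearing the ester group and on the other to the ring carbon bearing the amide nitrogen. A methoxy group stands on the next ring carbon beyond the nitrogen-bearing one. The amide nitrogen holds two other groups. One is a para-substituted benzoyl group, whose second carbonyl belongs to another amide with a separate arene that bears methoxy and ester groups. The other is an allyl chain, in which a methylene is joined to C1 and C1 is doubly bonded to the terminal C2. The drawing shows a five-membered ring closure by an aryl radical onto an allyl group. As drawn, C1-C5 forms, and C2-C1 turns into a single bond. In the product, the unpaired electron stands on C2, a methylene attached to the new ring at C1. How long is the forming bond at the saddle point, and how much has the double bond stretched there? The transition state has a C1-C5 separation of 2.35 Å at the saddle point, against C1-C5 measuring 1.53 Å at the path's end. For the other bond, the computation shows C2-C1 measuring 1.32 Å at the start of the path, C2-C1 measuring 1.34 Å in the transition structure and C2-C1 measuring 1.49 Å at the product end. What is the barrier, and where does the step finish in energy? For the energies, the scale is gas-phase free energy (1 atm, 298 K, low modes after Grimme), from the reactant-side minimum. The neural network potential OrbMol v2 produced both energies and geometries. The ring closure meets a barrier that comes to 3.8 kcal/mol. Next comes a reaction energy of -31.9 kcal/mol between the minima at either end. A single starting conformer stands behind the barrier. The potential stands in for ωB97M-V in def2-TZVPD.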